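The reactant side holds a single chain: an imine carbon bearing a methyl group is joined through a methylene group to a tertiary carbon that carries two methyl groups and a hydroxyl group.
`[H]/N=[C:9](/C)[CH2:6][C:4](C)(C)[OH:8]>>C[C:4](C)=[CH2:6].[H]/N=[C:9](/C)[OH:8]`
On the product side stand an alkene and a hydroxy imine. C9-O8 forms, while C6-C9 breaks and C4-O8 breaks, and the reacting atoms close a ring of four atoms at the transition state. In the calculation the product end of the path is one complex in which the product molecules lie side by side.

Atom by atom, the IAO charge, at B3LYP-D3(BJ)/def2-SVP, in e at the reactant end of the path, then at the transition state, then at the product end: C9 0.19, 0.33, 0.37; C6 -0.29, -0.34, -0.32; C4 0.26, 0.24, 0.05; O8 -0.54, -0.56, -0.48. C9 is the imine carbon, doubly bonded to nitrogen and flanked by a methyl group and the methylene group; on the way to the transition state C9 has become more positive by 0.14 e: the largest such shift among the labelled atoms. Taken together, the labelled atoms bear more charge, whatever its sign, at the transition state than at either end of the path.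

Bond by bond, the Wiberg order (IAO basis, at B3LYP-D3(BJ)/def2-SVP) at the reactant end of the path, the transition state, the product end: C9-O8 0.00, 0.64, 1.05; C6-C9 1.00, 0.64, 0.00; C4-O8 0.95, 0.32, 0.00; C4-C6 0.95, 1.21, 1.91. C4-O8 ties the hydroxyl oxygen to the tertiary carbon, and C6-C9 ties the methylene group to the imine carbon; of the bonds that form or break, C4-O8, which breaks, has come furthest at the transition state, 66% of its change in bond order, and C6-C9, which breaks, least, 36%. The synchronicity at the transition state is 0.83: it is counted only over the bonds that form or break (C9-O8, C6-C9 and C4-O8), not over those that only change their order, and 1 would mean that all of them have gone through the same share of their change in bond order. At C9 the bond to the methylene carbon and the bond to the hydroxyl oxygen meet. Added up over the changing bonds that end at one atom, the Wiberg orders at the reactant end of the path, at the transition state and at the product end come to: C9 (C9-O8 and C6-C9): 1.00, 1.28, 1.05, highest at the transition state. For the passage of the hydroxyl group from the tertiary carbon to the imine carbon through the ring of four atoms, the calculation gives a barrier in electronic energy above the minimum at the reactant end of the path at ωB97M-V/def2-TZVP//B3LYP-D3(BJ)/def2-SVP in the gas phase that comes to 75.9 kcal/mol.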